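Which bonds have to be made and broken in `CO[B:7](OC)[CH2:4]/[CH:1]=[CH:3]/c1cccc(F)c1>>CO[B:7](OC)[C@@H:3](c1cccc(F)c1)[CH:1]=[CH2:4]`? As drawn, from left to right, this step is a 1,3-borotropic shift of an allylboron compound. You can read the answer straight off the labels. B7-C3 forms and B7-C4 breaks. Along the carbon chain, C4-C1 rises to a double bond and C1-C3 drops to a single bond.

Now look at what sits at each of these atoms in the reactant, `CO[B:7](OC)[CH2:4]/[CH:1]=[CH:3]/c1cccc(F)c1`. What does boron carry? B7 is bonded to two methoxy groups through their oxygen atoms, and its third bond goes to C4, a methylene carbon with two hydrogens. And the next carbon along? C4 is joined to C1, which bears one hydrogen and is doubly bonded to C3. You see that double bond drawn trans, with C4 on one side and the aryl ring on the other. C3 carries that ring and one hydrogen.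

What kind of ring is it? It is a benzene ring with a fluorine at the meta position relative to C3. Its bonds and its fluorine take part in none of the changes you have just named, and the two methoxy groups also remain on B7 throughout.

What is new in the product, `CO[B:7](OC)[C@@H:3](c1cccc(F)c1)[CH:1]=[CH2:4]`? C3 now bears boron, the aryl ring and its hydrogen, and it is a stereocentre, drawn with one configuration. C4 is now a terminal methylene end, doubly bonded to C1, and C1 keeps its one hydrogen.

Counted from the reactant at its lowest located minimum: electronic energies, gas phase, geometries from B3LYP-D3(BJ)/def2-SVP throughout. The barrier of this step: 42.8 kcal/mol at B3LYP-D3(BJ)/def2-SVP; 41.5 kcal/mol at ωB97M-V/def2-TZVP; the move, -1.3 kcal/mol. For that change the class's median is -1.6 kcal/mol over 49 steps computed alike; eight of ten lie between -2.9 kcal/mol and -0.7 kcal/mol; this step lies inside that span. A next step of this class computed alike: its barrier at B3LYP-D3(BJ)/def2-SVP plus the class's median, give or take 1.3 kcal/mol, is what to expect at ωB97M-V/def2-TZVP: it held in eight of ten or more of these steps. For this step the sum is 41.2 kcal/mol and the barrier at ωB97M-V/def2-TZVP 41.5 kcal/mol: 0.3 kcal/mol apart, within the allowance; taken as it is, the barrier at B3LYP-D3(BJ)/def2-SVP misses that at ωB97M-V/def2-TZVP by 1.3 kcal/mol; this step is one of the 49 steps counted.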